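The bonds to make in `[CH:8]#[N+:6][CH2-:9].C1CC[C:5](=[O:7])C1>>C1CC[C:5]2(C1)[CH:8]=[N:6][CH2:9][O:7]2` are C8-C5 and C9-O7, and none breaks outright. The step drawn here, read from left to right, is a 1,3-dipolar cycloaddition of a nitrile ylide to a carbonyl group. On the left stands the ylide, a three-atom chain: C8 carries one hydrogen and a triple bond to N6, N6 carries the formal positive charge, and C9, a methylene end, carries the formal negative charge. Its partner is cyclopentanone, with C5 as the carbonyl carbon and O7 as the carbonyl oxygen. On the right stands one neutral molecule, a spiro compound of two five-membered rings that share one carbon. C5 is that shared carbon: it bears O7, C8 and its two ring neighbours, and it has no hydrogen. C5-O7 drops to a single bond. The link between C8 and N6 is a double bond here, with one hydrogen on C8, and C9 is a methylene group between N6 and O7. The comparison is of electronic energies in the gas phase; the two levels differ in how the energy is computed, not in the structures: the geometries are those of B3LYP-D3(BJ)/def2-SVP; reaction energies are differences between the separate, relaxed molecules of the two sides. This step's reaction energy is -54.8 kcal/mol at M06-2X/def2-TZVP and -56.3 kcal/mol at ωB97M-V/def2-TZVP, a shift of -1.5 kcal/mol. Over 51 counted steps of this class, the median shift is -1.4 kcal/mol, with eight of ten between -1.8 kcal/mol and -1.0 kcal/mol; this step, one of those counted, lies inside that span. As to a further step of the class, take 1.4 kcal/mol off its reaction energy at M06-2X/def2-TZVP to estimate the one at ωB97M-V/def2-TZVP, with a margin of 0.4 kcal/mol, that span's farthest reach from its median; what the margin covers is the shift's spread among the counted steps, not the error of either level. On this step: -54.8 kcal/mol less 1.4 kcal/mol gives -56.2 kcal/mol; at ωB97M-V/def2-TZVP the calculation gives -56.3 kcal/mol; the two values lie 0.1 kcal/mol apart, inside the margin.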